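Here is the step as drawn: `C[S@:8](=[O:7])[S:3][CH2:4]c1ccccc1Cl>>C[S:8][OH:7].Clc1ccccc1[CH:4]=[S:3]`. Look at what sits around the reacting atoms. S8 carries a methyl group and the oxygen O7, and it is bonded to S3. S3 is attached to the carbon C4. C4 holds the hydrogen H4 and a benzene ring with a chlorine on the ring position next to the point of attachment.

Reading across the arrow, the H4-C4 bond breaks, the H4-O7 bond forms and S3-S8 breaks. C4-S3 rises to a double bond and S8-O7 drops to a single bond. The step drawn here, read from left to right, is a syn elimination of a thiosulfinate over five centres, giving a thiocarbonyl compound and a sulfenic acid. At the saddle point the reacting atoms form a ring of five atoms.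

As a synthetic chemist I want a number for the barrier, and I want to see how that number differs with the level of theory. How high is the barrier for this step? How far apart do the levels put it?

The saddle point and the minima on both sides were optimised at B3LYP-D3(BJ)/def2-SVP, and every other level here is a single point on those geometries. The level is B3LYP-D3(BJ)/def2-SVP in the gas phase and the energies are given in electronic energy, unless something else is named; a barrier is counted from the reactant at its lowest located minimum.

Take the dispersion term first. At B3LYP-D3(BJ)/def2-SVP, in electronic energy, the D3(BJ) dispersion term raises the barrier, counted from the reactant at its lowest located minimum, by 1.3 kcal/mol. Now keep the dispersion term and swap the basis set. Set against B3LYP-D3(BJ)/def2-SVP, B3LYP-D3(BJ)/6-31G(d)//B3LYP-D3(BJ)/def2-SVP raises the barrier, counted from the reactant at its lowest located minimum, by 4.6 kcal/mol, both in electronic energy in the gas phase. Next, swap the functional and the basis set at once. Set against B3LYP-D3(BJ)/def2-SVP, ωB97M-V/def2-TZVP//B3LYP-D3(BJ)/def2-SVP raises the barrier, counted from the reactant at its lowest located minimum, by 10.7 kcal/mol, both in electronic energy in the gas phase.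

So what are the barriers themselves, level by level? Keeping the structures of the saddle point and of the minima on both sides as B3LYP-D3(BJ)/def2-SVP gave them, the barrier in electronic energy above the reactant at its lowest located minimum in the gas phase is 15.8 kcal/mol at B3LYP-D3(BJ)/def2-SVP, 14.5 kcal/mol at B3LYP/def2-SVP, 20.4 kcal/mol at B3LYP-D3(BJ)/6-31G(d) and 26.5 kcal/mol at ωB97M-V/def2-TZVP.

What about the reaction energy, taken at the same four levels and in the same order? The calculation arrives at a 15.0 kcal/mol reaction energy in electronic energy between the separate, relaxed molecules of the two sides at B3LYP-D3(BJ)/def2-SVP in the gas phase. Beside it stands a 6.2 kcal/mol reaction energy in electronic energy between the separate, relaxed molecules of the two sides at B3LYP/def2-SVP//B3LYP-D3(BJ)/def2-SVP in the gas phase. Then comes a 17.2 kcal/mol reaction energy in electronic energy between the separate, relaxed molecules of the two sides at B3LYP-D3(BJ)/6-31G(d)//B3LYP-D3(BJ)/def2-SVP in the gas phase. Last stands a 21.3 kcal/mol reaction energy in electronic energy between the separate, relaxed molecules of the two sides at ωB97M-V/def2-TZVP//B3LYP-D3(BJ)/def2-SVP in the gas phase.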